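On the left of `N#CC[N:3]=[N+:4]=[N-:7].CN(C)/[CH:8]=[CH:1]/C#N>>CN(C)[C@@H:8]1[N:3](CC#N)[N:4]=[N:7][C@H:1]1C#N`, the azide carries a cyanomethyl group on N3, and N7 is the bare end of its nitrogen chain. On the alkene, C8 bears the dimethylamino group and C1 bears the cyano group, with one hydrogen on each of the two carbons. Reading across the arrow, N3 ends up on C8 and N7 on C1, so N3-C8 and N7-C1 are the two new bonds and a five-membered ring closes. C8-C1 drops to a single bond, and so does N3-N4. The product keeps the cyanomethyl group on N3, the dimethylamino group on C8 and the cyano group on C1.

As drawn, from left to right, this step is a 1,3-dipolar cycloaddition of an azide to an alkene.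

Anyone planning to make this ring wants to ask two things. How high is the barrier for this pair? And how far does that number differ from level to level on the same structures?

The saddle point and the minima on both sides were optimised at B3LYP-D3(BJ)/def2-SVP in gas phase, and at that saddle point the reacting atoms form a ring of five atoms. Every other level here is a single point on those geometries. Unless something else is named, an energy here is an electronic energy at B3LYP-D3(BJ)/def2-SVP in the gas phase and a barrier is counted from the separated molecules. For the pair as drawn, the calculation gives a 9.6 kcal/mol barrier in electronic energy above the separated molecules at B3LYP-D3(BJ)/def2-SVP in the gas phase. The step as a whole comes with a reaction energy of -15.7 kcal/mol in electronic energy between the separate, relaxed molecules of the two sides at B3LYP-D3(BJ)/def2-SVP in the gas phase.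

The first single point swaps the basis set alone. How high is the barrier now? This time the answer is a 13.5 kcal/mol barrier in electronic energy above the separated molecules at B3LYP-D3(BJ)/def2-TZVP//B3LYP-D3(BJ)/def2-SVP in the gas phase. The step as a whole now comes with a reaction energy of -8.8 kcal/mol in electronic energy between the separate, relaxed molecules of the two sides at B3LYP-D3(BJ)/def2-TZVP//B3LYP-D3(BJ)/def2-SVP in the gas phase. From B3LYP-D3(BJ)/def2-SVP to B3LYP-D3(BJ)/def2-TZVP//B3LYP-D3(BJ)/def2-SVP the barrier, counted from the separated molecules, rises by 3.9 kcal/mol; both barriers are in electronic energy in the gas phase.

Next the basis set returns to that of the geometry and the functional changes. The same structures now give a 13.6 kcal/mol barrier in electronic energy above the separated molecules at ωB97X-D/def2-SVP//B3LYP-D3(BJ)/def2-SVP in the gas phase. For the two sides of the arrow there is a reaction energy of -22.8 kcal/mol in electronic energy between the separate, relaxed molecules of the two sides at ωB97X-D/def2-SVP//B3LYP-D3(BJ)/def2-SVP in the gas phase. From B3LYP-D3(BJ)/def2-SVP to ωB97X-D/def2-SVP//B3LYP-D3(BJ)/def2-SVP the barrier, counted from the separated molecules, rises by 4.0 kcal/mol; both barriers are in electronic energy in the gas phase.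

That functional then gets a third basis set. Here the step has a 14.1 kcal/mol barrier in electronic energy above the separated molecules at ωB97X-D/6-311+G(d,p)//B3LYP-D3(BJ)/def2-SVP in the gas phase. Its two sides are set apart by a reaction energy of -20.1 kcal/mol in electronic energy between the separate, relaxed molecules of the two sides at ωB97X-D/6-311+G(d,p)//B3LYP-D3(BJ)/def2-SVP in the gas phase. From B3LYP-D3(BJ)/def2-SVP to ωB97X-D/6-311+G(d,p)//B3LYP-D3(BJ)/def2-SVP the barrier, counted from the separated molecules, rises by 4.5 kcal/mol; both barriers are in electronic energy in the gas phase.

Last comes another functional, on the basis set of the first single point. What does the pair face there? The calculation has an 18.8 kcal/mol barrier in electronic energy above the separated molecules at M06-2X/def2-TZVP//B3LYP-D3(BJ)/def2-SVP in the gas phase. The step as a whole carries a reaction energy of -16.2 kcal/mol in electronic energy between the separate, relaxed molecules of the two sides at M06-2X/def2-TZVP//B3LYP-D3(BJ)/def2-SVP in the gas phase. From B3LYP-D3(BJ)/def2-SVP to M06-2X/def2-TZVP//B3LYP-D3(BJ)/def2-SVP the barrier, counted from the separated molecules, rises by 9.2 kcal/mol; both barriers are in electronic energy in the gas phase.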